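What could the forecaster see? Only the drawn structures, the list of bonds that change, and the question. It saw no number. I start from the same place.

The reactant is `CC1=C(O)N(C)C1=O`, a ring of four atoms. With labels it reads `C[C:6]1=[C:3](O)[N:4](C)[C:1]1=O`. C1 carries the carbonyl oxygen. N4 carries a methyl group. C3 carries the hydroxyl group. C6 carries the other methyl group. Two ring bonds go. C1-C6 breaks. N4-C3 breaks. What is left is two fragments, `CN=C=O` and `CC#CO`. The reacting atoms are the four ring atoms themselves.

Now the forecaster's line of thought. The forecaster reasoned that a four-membered ring splitting in this way should have an uneven transition state, with one bond much more stretched than the other. It reasoned that cleavage of C1-C6 would leave an acylium-like centre at C1, which the lone pair on N4 could stabilise directly. It thought that cleavage of N4-C3 would put negative charge on nitrogen and positive charge on C3, where the hydroxyl oxygen could donate. The forecaster judged the push of nitrogen into the carbonyl carbon to be the stronger of the two. It therefore expected C1-C6 to be the more stretched bond at the saddle point, and it expected N4-C3 to be only partly loosened. The forecaster argued that the alkyne fragment with its hydroxyl group should be a costly product, so the fragmentation should be uphill. From an uphill and orbitally unfavourable splitting it expected a late transition state. It expected a high barrier despite the opening of the small ring.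

I turn to the geometry. The ring starts with C1-C6 measuring 1.48 Å at the reactant end of the path and N4-C3 measuring 1.42 Å. At the saddle point the calculation gives 1.69 Å for C1-C6 and 2.36 Å for N4-C3 at the transition state. The mode that carries the system over has a single imaginary frequency of 328i cm-1.

How far has each bond gone? A convention comes in here: bond orders are Wiberg bond orders in the IAO basis and charges are IAO charges, at B3LYP-D3(BJ)/def2-SVP. By that count, C1-C6 has made 39% of its change in bond order at the transition state. Next to it, N4-C3 has made 87% of its change in bond order. On the sequence, along the path N4-C3 changes before C1-C6. On the course of the path, along the path the bonds change in one stage. I look at nitrogen too. The calculation gives N4 with a charge of -0.31 e at the reactant end of the path and then N4 with a charge of -0.48 e at the transition state.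

Now I need energies, and their convention: the level is ωB97M-V/def2-TZVP//B3LYP-D3(BJ)/def2-SVP in the gas phase and the energies are given in electronic energy, unless something else is named; a barrier is counted from the minimum at the reactant end of the path. For the climb the calculation gives a barrier of 57.6 kcal/mol in electronic energy above the minimum at the reactant end of the path at ωB97M-V/def2-TZVP//B3LYP-D3(BJ)/def2-SVP in the gas phase. For the whole step it gives a reaction energy of 24.5 kcal/mol in electronic energy between the minima at the two ends of the path at ωB97M-V/def2-TZVP//B3LYP-D3(BJ)/def2-SVP in the gas phase.

I go through the guesses one at a time. On the bond next to the carbonyl carbon: the blind forecast of 2.20 Å for C1-C6 at the transition state came out 0.51 Å too long. On the bond next to the hydroxyl carbon: the forecast of 1.85 Å for N4-C3 came out 0.51 Å too short. On the place of the saddle point along the path: the blind forecast that the transition state would be late holds: this is a late transition state. On the height: the blind forecast of 48.0 kcal/mol for the barrier in electronic energy above the minimum at the reactant end of the path at ωB97M-V/def2-TZVP//B3LYP-D3(BJ)/def2-SVP in the gas phase came out 9.6 kcal/mol too low.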